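What do the drawn structures say before any energy is asked for? The azide `C=C[N:9]=[N+:2]=[N-:1]` carries a vinyl group on N9; behind N9 stand N2, which bears the formal positive charge, and the terminal N1, which bears the negative one. The alkene `[CH2:4]=[C:6](C)CC` has an unsubstituted methylene end, C4, and a carbon C6 that holds a methyl and an ethyl group. In the product `C=C[N:9]1[CH2:4][C@@:6](C)(CC)[N:1]=[N:2]1` N9 is joined to C4 and N1 to C6. So two bonds form, N9-C4 and N1-C6, and C4-C6 and N9-N2 each drop to a single bond. The product as drawn is a ring of five atoms with the vinyl group still on nitrogen. At the saddle point the reacting atoms form a ring of five atoms as well.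

How high is the barrier, and how much does the answer depend on the level that is asked? That question needs a convention: unless something else is named, an energy here is an electronic energy at B3LYP-D3(BJ)/def2-SVP in the gas phase, and a barrier is counted from the separated molecules. All geometries, the saddle point's and the minima's, were optimised at B3LYP-D3(BJ)/def2-SVP; every other level is a single point on them.

What does each level give for the climb? Level by level, on the geometries optimised at B3LYP-D3(BJ)/def2-SVP, the saddle point's and those of the minima on both sides, the barrier in electronic energy above the separated molecules in the gas phase comes to 15.1 kcal/mol at B3LYP-D3(BJ)/def2-SVP, 20.2 kcal/mol at B3LYP/6-31G(d), 21.5 kcal/mol at B3LYP/def2-SVP, 13.8 kcal/mol at B3LYP-D3(BJ)/6-31G(d), 19.3 kcal/mol at M06-2X/6-31G(d) and 23.9 kcal/mol at ωB97X-D/def2-TZVP.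

And the other side of the step, the energy set free on ring closure? The geometry's own level yields a reaction energy in electronic energy between the separate, relaxed molecules of the two sides at B3LYP-D3(BJ)/def2-SVP in the gas phase that comes to -32.3 kcal/mol. With the remaining basis set and the same dispersion term there is a reaction energy in electronic energy between the separate, relaxed molecules of the two sides at B3LYP-D3(BJ)/6-31G(d)//B3LYP-D3(BJ)/def2-SVP in the gas phase that comes to -33.8 kcal/mol.

How does each barrier stand against that of the geometry's own level? Taking the levels by name, going from B3LYP-D3(BJ)/def2-SVP to B3LYP/6-31G(d)//B3LYP-D3(BJ)/def2-SVP, in electronic energy in the gas phase, raises the barrier, counted from the separated molecules, by 5.1 kcal/mol. With the dispersion term kept, going from B3LYP-D3(BJ)/def2-SVP to B3LYP-D3(BJ)/6-31G(d)//B3LYP-D3(BJ)/def2-SVP, in electronic energy in the gas phase, lowers the barrier, counted from the separated molecules, by 1.3 kcal/mol. Next, going from B3LYP-D3(BJ)/def2-SVP to M06-2X/6-31G(d)//B3LYP-D3(BJ)/def2-SVP, in electronic energy in the gas phase, raises the barrier, counted from the separated molecules, by 4.1 kcal/mol. Then, going from B3LYP-D3(BJ)/def2-SVP to ωB97X-D/def2-TZVP//B3LYP-D3(BJ)/def2-SVP, in electronic energy in the gas phase, raises the barrier, counted from the separated molecules, by 8.7 kcal/mol.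

What share belongs to the dispersion term alone? Here the calculation can separate it: at B3LYP-D3(BJ)/def2-SVP, in electronic energy, the D3(BJ) dispersion term lowers the barrier, counted from the separated molecules, by 6.4 kcal/mol.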